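Around the reacting atoms of `C[N:8]([CH2:7][CH:1]=[CH2:9])[C:4](CC#N)=[CH2:3]>>C/[N:8]=[C:4](\CC#N)[CH2:3][CH2:9][CH:1]=[CH2:7]`, N8 carries a methyl group and C4 carries a cyanomethyl group. As drawn, from left to right, this step is a Claisen-type [3,3]-sigmatropic rearrangement of an allyl vinyl or allyl aryl ether, sulfide or amine.

The reactant is an enamine whose nitrogen N8 has three carbon partners: the methyl carbon, C4 and C7. C4 is double-bonded to C3. C7 is the methylene carbon of an allyl group, and it is joined to C1, which carries one hydrogen and is double-bonded to C9. C3 and C9 are both methylene ends, each with two hydrogens. The product is an imine: C4 carries the cyanomethyl group and a butenyl chain that runs through C3, C9 and C1 and ends in the methylene carbon C7. The new bond C3-C9 forms and N8-C7 breaks. C4-N8 and C7-C1 each rise to a double bond, while C3-C4 and C1-C9 each drop to a single bond. In the calculation, the ring of the six reacting atoms at the saddle point is a boat.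

Each barrier stands above the reactant at its lowest located minimum; barriers are told in electronic energy, at B3LYP-D3(BJ)/def2-SVP; no structure was relaxed in a solvent model: each such model acts on the gas-phase geometries as they are. For this step the calculation gives a barrier of 35.9 kcal/mol in the gas phase and of 36.1 kcal/mol in a conductor-like polarizable continuum model of acetonitrile; that makes a shift of +0.2 kcal/mol. With 2,229 steps of this class counted, the median shift of the barrier is -1.2 kcal/mol; eight of ten lie between -2.1 kcal/mol and -0.2 kcal/mol; this step belongs to those counted and lies above that span. As for a further step of this class, take 1.2 kcal/mol off its barrier in the gas phase to estimate the one in the conductor-like model of acetonitrile, in most cases within 1.0 kcal/mol, the span's greatest distance from the median; the margin is as wide as the shift scatters in the class and says nothing of a model's accuracy; at 1.0 kcal/mol the margin is over half of the median's 1.2 kcal/mol: the rule says which way the barrier shifts rather than how far. For the step at hand, 35.9 kcal/mol less 1.2 kcal/mol gives 34.7 kcal/mol, and the calculation in the conductor-like model of acetonitrile has 36.1 kcal/mol; the gap, 1.4 kcal/mol, lies outside the margin; the barrier in the gas phase, left as it is, lies 0.2 kcal/mol from the value computed in the conductor-like model of acetonitrile: nearer than the rule's estimate.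

How often such an estimate holds was counted on some computed cases of the class; for further cases it may hold less often.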